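The forecaster could see the structures, the bonds that change, the level and the medium, and it could see no number of the calculation. The step in front of it is drawn as `CCC[c:12]1[c:5]([O:7][CH2:10][CH:6]=[CH2:8])[cH:11][cH:1][cH:4][cH:3]1>>CCC[C@@:12]1([CH2:8][CH:6]=[CH2:10])[C:5](=[O:7])[CH:11]=[CH:1][CH:4]=[CH:3]1`.

As drawn, from left to right, this step is a Claisen-type [3,3]-sigmatropic rearrangement of an allyl vinyl or allyl aryl ether, sulfide or amine.

What do the structures show? The reactant holds a six-membered carbon ring with two substituents on neighbouring atoms. C5 carries O7, and O7 carries the allyl chain through C10, with C6 in the middle and C8 at its end. C12, the ring neighbour of C5, carries a propyl chain. As drawn, C12-C8 forms and O7-C10 breaks. C6-C8 drops to a single bond, C10-C6 rises to a double bond, and C5-O7 rises to a double bond. In the product C12 has four carbon neighbours, C5 is a carbonyl carbon, and C11-C1 and C4-C3 are the two double bonds of the ring.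

What could be reasoned from this alone? The forecaster reasoned that the ring would give up its aromatic character for a carbonyl and a conjugated diene. It reasoned that the step would be uphill. The forecaster expected the transition state to sit somewhat toward the product. The distances should still be some way from their final values, and the forecaster concluded that the transition state should be called central.

What of the two bonds at that point? The breaking O7-C10 was expected to be stretched, and the forming C12-C8 was expected to stay a bit longer than that. The propyl group on C12 should lengthen the forming bond somewhat, and it should raise the barrier slightly.

And the barrier? The forecaster expected it to reflect the lost aromatic ring and the propyl group beside the oxygen-bearing carbon.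

Now the saddle point itself. There the six atoms of the ring in which the bonds form and break lie roughly as in the chair form of cyclohexane.

How far has the breaking bond stretched? The calculation starts from O7-C10 at 1.42 Å at the reactant end of the path. The optimised structure of the saddle point has O7-C10 at 2.17 Å at the transition state. The forecast of 1.98 Å for O7-C10 turned out 0.19 Å too short.

What of the new bond? Its path ends with C12-C8 at 1.58 Å at the product end of the path. Computed for the saddle point is C12-C8 at 2.26 Å at the transition state. The forecast of 2.22 Å for C12-C8 turned out 0.04 Å too short, which counts as a hit.

Where on the path does this structure stand? Here the charges are IAO charges and the bond orders are of Wiberg's kind, in the IAO basis, at B3LYP-D3(BJ)/def2-SVP. The saddle point has C12-C8 with a bond order of 0.33 at the transition state and O7-C10 with a bond order of 0.28. C12-C8 stands at 36% of its change in bond order, and O7-C10 stands at 71% of its change in bond order. On average the two forming and breaking bonds stand at 54% of their change in bond order. The blind forecast that the transition state would be central holds: the transition state is central.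

What is the relation between the two bonds? At the transition state, C12-C8 is less advanced than O7-C10. Along the path O7-C10 changes before C12-C8, and along the path the bonds change in one stage.

What do the neighbouring bonds show at the saddle point? Around the oxygen end stand C5-O7 with a bond order of 1.45 at the transition state and C12-C5 with a bond order of 1.15. The allyl chain has C10-C6 with a bond order of 1.52 and C6-C8 with a bond order of 1.43. The ring continues with C3-C12 with a bond order of 1.25 and C5-C11 with a bond order of 1.19. Its far side has C11-C1 with a bond order of 1.59, C1-C4 with a bond order of 1.28 and C4-C3 with a bond order of 1.58.

What of the charges on the atoms of the two bonds? The oxygen has -0.34 e on O7 at the reactant end of the path, beside -0.46 e on O7 at the transition state. Its departing partner has -0.04 e on C10 at the reactant end of the path, beside -0.15 e on C10 at the transition state. The allyl end has -0.29 e on C8 at the reactant end of the path, beside -0.21 e on C8 at the transition state. The ring atom it attacks has -0.01 e on C12 at the reactant end of the path, beside 0.00 e on C12 at the transition state.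

How high is the climb? For the energies, unless something else is named, an energy here is an electronic energy at ωB97X-D/def2-TZVP on geometries from B3LYP-D3(BJ)/def2-SVP in the gas phase and a barrier is counted from the reactant at its lowest located minimum. The whole step comes with a 10.0 kcal/mol reaction energy at ωB97X-D/def2-TZVP//B3LYP-D3(BJ)/def2-SVP in the gas phase, in electronic energy, between the reactant and the product, each at its lowest located minimum. The saddle point stands at a barrier of 40.4 kcal/mol at ωB97X-D/def2-TZVP//B3LYP-D3(BJ)/def2-SVP in the gas phase, in electronic energy, above the reactant at its lowest located minimum. The blind forecast of 33.0 kcal/mol for the barrier in electronic energy above the reactant at its lowest located minimum at ωB97X-D/def2-TZVP//B3LYP-D3(BJ)/def2-SVP in the gas phase turned out 7.4 kcal/mol too low.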